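In `FC(F)(F)c1ccc([N:9]=[N+:6]=[N-:5])cc1` the aryl ring with its trifluoromethyl group sits on N9, and N5 is the bare end of the azide. In `c1cc([C:4]#[CH:1])ccn1` the pyridine ring sits on C4, and C1 carries only a hydrogen. The whole step reads `FC(F)(F)c1ccc([N:9]=[N+:6]=[N-:5])cc1.c1cc([C:4]#[CH:1])ccn1>>FC(F)(F)c1ccc(-[n:9]2[n:6][n:5][cH:1][c:4]2-c2ccncc2)cc1`. Two bonds form, N9-C4 and N5-C1. N9 and C4 end up bonded, so the aryl ring and the pyridine ring stand on neighbouring atoms of the product. The product holds a five-membered triazole ring. The step drawn here, read from left to right, is a 1,3-dipolar cycloaddition of an azide to an alkyne.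

The forecaster reasoned that the trifluoromethyl group and the pyridine ring left both partners short of electrons. The barrier should then stay near that of a plain aryl azide with a plain aryl alkyne. The forecaster reasoned that the neighbouring rings would push this path up. The forecaster argued that trading two pi bonds for two sigma bonds would make the reaction energy negative, and that the new aromatic ring would add to the gain.

Now to the height of the climb. Unless something else is named, barriers are counted from the separated molecules and given in electronic energy, in the gas phase, at ωB97M-V/def2-TZVP//B3LYP-D3(BJ)/def2-SVP. Computed, the step has a barrier of 18.1 kcal/mol in electronic energy above the separated molecules at ωB97M-V/def2-TZVP//B3LYP-D3(BJ)/def2-SVP in the gas phase. The blind forecast of 26.0 kcal/mol for the barrier in electronic energy above the separated molecules at ωB97M-V/def2-TZVP//B3LYP-D3(BJ)/def2-SVP in the gas phase turned out 7.9 kcal/mol too high.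

Zero-point energy is the first correction, and it leaves a barrier of 18.6 kcal/mol in electronic energy with zero-point energy above the separated molecules at ωB97M-V/def2-TZVP//B3LYP-D3(BJ)/def2-SVP in the gas phase. Enthalpy comes next, with a barrier of 18.4 kcal/mol in enthalpy above the separated molecules at ωB97M-V/def2-TZVP//B3LYP-D3(BJ)/def2-SVP in the gas phase. The height that governs the rate of a step is the gap between the saddle point and the starting molecules once heat and molecular motion at a given temperature are counted in. Its plain harmonic form brings a barrier of 30.8 kcal/mol in free energy (harmonic, 1 atm) above the separated molecules at ωB97M-V/def2-TZVP//B3LYP-D3(BJ)/def2-SVP in the gas phase. Treating the low modes after Grimme brings a barrier of 32.4 kcal/mol in free energy (low modes after Grimme, 1 atm) above the separated molecules at ωB97M-V/def2-TZVP//B3LYP-D3(BJ)/def2-SVP in the gas phase. Moving to the molar standard state with harmonic modes brings a barrier of 28.9 kcal/mol in free energy (harmonic, 1 M) above the separated molecules at ωB97M-V/def2-TZVP//B3LYP-D3(BJ)/def2-SVP in the gas phase. Both changes at once bring a barrier of 30.5 kcal/mol in free energy (low modes after Grimme, 1 M) above the separated molecules at ωB97M-V/def2-TZVP//B3LYP-D3(BJ)/def2-SVP in the gas phase.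

Now keep the structures and change the method: one set of structures, the saddle point and the minima on both sides as optimised at B3LYP-D3(BJ)/def2-SVP, gives a barrier in electronic energy above the separated molecules in the gas phase of 11.8 kcal/mol at B3LYP-D3(BJ)/def2-SVP, 16.6 kcal/mol at M06-2X/6-31G(d), 21.2 kcal/mol at M06-2X/def2-TZVP, 16.0 kcal/mol at ωB97X-D/def2-SVP and 18.1 kcal/mol at ωB97M-V/def2-TZVP. Set against the level of the geometries, in electronic energy in the gas phase, the change from B3LYP-D3(BJ)/def2-SVP to M06-2X/6-31G(d)//B3LYP-D3(BJ)/def2-SVP raises the barrier, counted from the separated molecules, by 4.8 kcal/mol. Likewise, in electronic energy in the gas phase, the change from B3LYP-D3(BJ)/def2-SVP to M06-2X/def2-TZVP//B3LYP-D3(BJ)/def2-SVP raises the barrier, counted from the separated molecules, by 9.4 kcal/mol. In the same way, in electronic energy in the gas phase, the change from B3LYP-D3(BJ)/def2-SVP to ωB97X-D/def2-SVP//B3LYP-D3(BJ)/def2-SVP raises the barrier, counted from the separated molecules, by 4.2 kcal/mol.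

Solvent comes last. The barrier, counted from the separated molecules, rises by 1.9 kcal/mol on the way from the gas phase into a conductor-like polarizable continuum model of acetonitrile, at B3LYP-D3(BJ)/def2-SVP, in electronic energy. Next, the barrier, counted from the separated molecules, rises by 1.1 kcal/mol on the way from the gas phase into a conductor-like polarizable continuum model of toluene, at B3LYP-D3(BJ)/def2-SVP, in electronic energy. Then, the barrier, counted from the separated molecules, moves by 0.4 kcal/mol on the way from the gas phase into the SMD (solvation model based on density) continuum model of toluene, at B3LYP-D3(BJ)/def2-SVP, in electronic energy: the two values count as about the same.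

That leaves the product side. The path closes with a reaction energy that comes to -62.0 kcal/mol in electronic energy between the minima at the two ends of the path at ωB97M-V/def2-TZVP//B3LYP-D3(BJ)/def2-SVP in the gas phase. The same path carries a reaction energy that comes to -58.4 kcal/mol in electronic energy between the minima at the two ends of the path at B3LYP-D3(BJ)/def2-SVP in the gas phase. The step delivers a reaction energy that comes to -70.0 kcal/mol in electronic energy between the separate, relaxed molecules of the two sides at ωB97M-V/def2-TZVP//B3LYP-D3(BJ)/def2-SVP in the gas phase. The blind forecast of -56.0 kcal/mol for the reaction energy in electronic energy between the separate, relaxed molecules of the two sides at ωB97M-V/def2-TZVP//B3LYP-D3(BJ)/def2-SVP in the gas phase turned out 14.0 kcal/mol too high.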